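In `C[Si:6](C)(C)[CH2:3][C:2](c1ccc(Cl)cc1)=[O:4]>>C[Si:6](C)(C)[O:4][C:2](c1ccc(Cl)cc1)=[CH2:3]`, Si6-O4 has to be made and Si6-C3 has to be broken. As drawn, from left to right, this step is a 1,3-shift of a silyl group from carbon to oxygen.

What is the reactant? It is a ketone. C2 is the carbonyl carbon, doubly bonded to O4, and it carries a para-chlorophenyl group on one side and the methylene carbon C3 on the other. C3 bears two hydrogens and is joined to Si6, and Si6 carries three methyl groups.

How do the reacting atoms lie in the drawing? They form one open chain, in the sequence Si6, C3, C2, O4. Si6 and O4 stand at its two ends, with no bond between them in the reactant.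

What changes at each of these atoms? Si6 changes its partner: Si6-C3 breaks and Si6-O4 forms, while its three methyl groups stay on it. C3-C2 rises to a double bond. C2-O4 drops to a single bond.

What stays as it is? No drawn bond of the para-chlorophenyl group changes, and its chlorine and its link to C2 remain. The two hydrogens stay on C3. No atom enters or leaves, so reactant and product are isomers, and neither carries a formal charge.

What is the product? It is a silyl enol ether: O4 now bears the trimethylsilyl group, and C3 is a methylene end doubly bonded to C2.

The geometries come from B3LYP-D3(BJ)/def2-SVP; the barriers, electronic energies in the gas phase, count from the reactant at its lowest located minimum. From M06-2X/def2-TZVP to ωB97M-V/def2-TZVP this step's barrier goes from 30.5 kcal/mol to 30.0 kcal/mol: by -0.5 kcal/mol. That move has a median of -0.6 kcal/mol in its class (118 steps computed alike) and runs from -0.9 kcal/mol to -0.4 kcal/mol in eight of ten: this step lies inside that span. Add the class's median to a barrier at M06-2X/def2-TZVP: in eight of ten or more of these steps the sum lay within 0.3 kcal/mol of the barrier at ωB97M-V/def2-TZVP; on a next step of the class allow for as much. For this step too the sum came within the allowance: 29.9 kcal/mol, 0.1 kcal/mol from its barrier at ωB97M-V/def2-TZVP; with nothing added the two barriers lie 0.5 kcal/mol apart; this step is itself among the 118 steps counted.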